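`O=[C:8]1[CH2:3][CH2:7][C@@H:1]1O`

Reading the drawing as a synthetic chemist, I see a carbonyl oxygen on C8 and, right next to it, a hydroxyl group and one hydrogen on C1, with C3 and C7 as the two methylene carbons: `O=[C:8]1[CH2:3][CH2:7][C@@H:1]1O>>O=[C:8]=[CH2:3].O[CH:1]=[CH2:7]`. A class here gathers steps in which the same bonds change; in this step two carbon-carbon bonds break and two carbon-carbon single bonds become double bonds; its fellow members are steps that start from one molecule, from two public data sets, recomputed here. Membership goes by the changing bonds and by which of them share an atom, not by what else the molecule bears; the largest member has 10 non-hydrogen atoms.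

The starting material is a cyclobutanone: four carbons in one ring, in the sequence C8, C3, C7, C1, with C1 bonded back to C8. C1 is its one stereocentre. The ring comes apart across two opposite bonds, which share no atom: C1-C8 breaks and C7-C3 breaks. C1-C7 rises to a double bond, and C3-C8 rises to a double bond. Two small molecules come out of one ring. One is ketene, where C8 now has two double bonds, one to its oxygen and one to C3, and C3 bears two hydrogens. The other is the enol, vinyl alcohol, where C1 bears the hydroxyl group and one hydrogen and C7 bears two hydrogens. At the saddle point, the reacting atoms C1, C3, C7 and C8 form a ring of four atoms.

On geometries from B3LYP-D3(BJ)/def2-SVP throughout: electronic energies in the gas phase, with barriers from the minimum at the reactant end of the path. 50.5 kcal/mol at M06-2X/def2-TZVP, 52.1 kcal/mol at ωB97M-V/def2-TZVP: this step's barrier moves by +1.6 kcal/mol between the two. That move has a median of +2.1 kcal/mol in its class (67 steps computed alike) and runs from -0.6 kcal/mol to +3.0 kcal/mol in eight of ten: this step lies inside that span. A median move of +2.1 kcal/mol is less than the scatter around it: the allowance counts for more than the median; take the barrier at M06-2X/def2-TZVP of a next step computed alike and add the median of its class; the barrier at ωB97M-V/def2-TZVP should lie within 2.7 kcal/mol of that: it held in eight of ten or more of these steps. 1.6 kcal/mol is this step's miss with nothing added, 0.5 kcal/mol its miss with the median added (50.5 kcal/mol gives 52.6 kcal/mol, against 52.1 kcal/mol at ωB97M-V/def2-TZVP); the second is within the allowance. This step is one of the 67 steps counted.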